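What can be trusted before any calculation? Only the drawing, so start there. Nitrous oxide, `[N-:3]=[N+:6]=[O:1]`, is a chain of three atoms: N3 at one end with the formal minus charge, N6 in the middle with the formal plus charge, O1 at the other end. The alkene `COC(OC)/[CH:7]=[CH:9]/C` has its double bond between C7 and C9. C7 carries the dimethyl acetal group and C9 carries a methyl group, and each of the two also bears one hydrogen.

Which end of the chain goes to which carbon? The drawing allows two answers. Path 2 is `[N-:3]=[N+:6]=[O:1].COC(OC)/[CH:7]=[CH:9]/C>>COC(OC)[C@@H:7]1[O:1][N:6]=[N:3][C@H:9]1C`, with product `COC(OC)[C@@H:7]1[O:1][N:6]=[N:3][C@H:9]1C`: O1-C7 and N3-C9 form. Path 1 is `[N-:3]=[N+:6]=[O:1].COC(OC)/[CH:7]=[CH:9]/C>>COC(OC)[C@@H:7]1[N:3]=[N:6][O:1][C@H:9]1C`, with product `COC(OC)[C@@H:7]1[N:3]=[N:6][O:1][C@H:9]1C`: N3-C7 and O1-C9 form. Either way the product is a five-membered ring of C7, C9, O1, N6 and N3. On both paths O1-N6 and C7-C9 drop to a single bond. The same bonds are lost, then, and the two paths differ in the pairing of the ends.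

What might someone with these structures alone say about that pairing? The forecaster reasoned that the methyl group on C9 would push π density toward C7. It reasoned that the acetal group on C7 would draw charge through its two oxygens. The forecaster thought that both arguments would send N3 to C7 and O1 to C9. The forecaster argued that the larger acetal group beside the nitrogen end would offset part of this electronic preference. The forecaster expected that path 1 would have the lower barrier and that the offset would trim the gap.

What follows is electronic energy at ωB97M-V/def2-TZVP on geometries from B3LYP-D3(BJ)/def2-SVP in the gas phase, with each barrier counted from the separated molecules, wherever nothing else is named. The blind forecast that path 1 would have the lower barrier holds: the barrier in electronic energy above the separated molecules at ωB97M-V/def2-TZVP//B3LYP-D3(BJ)/def2-SVP in the gas phase on path 2, 28.4 kcal/mol, is higher than that on path 1, 27.3 kcal/mol. As for the size of the gap, the blind forecast of 1.5 kcal/mol for the gap by which path 1 would lie below the other, both barriers taken in electronic energy above the separated molecules at ωB97M-V/def2-TZVP//B3LYP-D3(BJ)/def2-SVP in the gas phase, came out 0.4 kcal/mol too large, which counts as a hit.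

Those two verdicts rest on one difference between two barriers, and it deserves a plain statement. Path 1 is favoured over path 2, of the paths computed, and the barrier in electronic energy above the separated molecules at ωB97M-V/def2-TZVP//B3LYP-D3(BJ)/def2-SVP in the gas phase of path 1 lies 1.1 kcal/mol below that of path 2.

What do the two saddle points look like? At each of them the reacting atoms form a ring of five atoms. How close have the new partners come? Path 2 shows O1-C7 at 2.08 Å and N3-C9 at 2.00 Å at the transition state of path 2. Path 1 shows O1-C9 at 2.10 Å and N3-C7 at 2.02 Å at the transition state of path 1.

Distances alone leave a question open, and a scale is needed to answer it: the bond orders are of Wiberg's kind, in the IAO basis, at B3LYP-D3(BJ)/def2-SVP. Do the two transition states differ in how far their bonds have come? The two paths are about the same in the mean share of their change in bond order that the two forming bonds have made and the synchronicity, all at the transition state.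

Could the products account for anything here? Their energies are the next thing to check. The reaction energy in electronic energy between the separate, relaxed molecules of the two sides at ωB97M-V/def2-TZVP//B3LYP-D3(BJ)/def2-SVP in the gas phase on path 2, -14.9 kcal/mol, and that on path 1, -14.4 kcal/mol, are about the same.

One last check concerns the method behind the barriers: the barrier in electronic energy above the separated molecules at B3LYP-D3(BJ)/def2-SVP in the gas phase on path 1, 22.0 kcal/mol, is lower than that on path 2, 23.1 kcal/mol.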